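A: The forecaster's opening thought on seeing `O[CH2:3][C:2]#[C:7][C:5]#[N:9]>>O[CH:3]=[C:2]=[C:7]=[C:5]=[NH:9]` was that the chain from C3 to N9 would be close to straight.

B: Read me the structures. What has to happen?

A: C3 carries the hydroxyl group and two hydrogens, one of them H3, and the cyano nitrogen N9 closes the chain at the other end. H3 leaves C3 and ends on N9, so C3-H3 breaks and N9-H3 forms. C3-C2 and C7-C5 rise to double bonds, and the two triple bonds, C2-C7 and C5-N9, each become double bonds. The reacting atoms H3, C3, C2, C7, C5 and N9 form a ring of six atoms at the transition state.

B: A ring made from a straight chain. What price did the forecaster put on that?

A: The forecaster reasoned that the backbone would have to bend strongly at C2, C7 and C5 to bring N9 within reach of H3. It expected that bending to be costly on its own, on top of stretching C3-H3 along a bent path.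

B: Could the two ends of the chain help?

A: The hydroxyl group might weaken C3-H3 a little, and the nitrogen lone pair might serve as a reasonable acceptor. The forecaster judged that neither could make up for the bending. The forecaster concluded that bending of the chain would dominate the barrier.

B: And the look of the saddle point?

A: The forecaster expected the product to lie high above the reactant, so the step should climb steeply. It reasoned that a climbing step with heavy reorganisation should have a late transition state. It also guessed a length for C3-H3 and a length for N9-H3 at the transition state.

B: Now the calculation. How high is the climb?

A: The level is ωB97M-V/def2-TZVP//B3LYP-D3(BJ)/def2-SVP in the gas phase and the energies are given in electronic energy, unless something else is named; a barrier is counted from the minimum at the reactant end of the path. On the geometries optimised at B3LYP-D3(BJ)/def2-SVP, the saddle point's and those of the minima on both sides, the barrier in electronic energy above the minimum at the reactant end of the path in the gas phase comes to 88.0 kcal/mol at B3LYP-D3(BJ)/def2-SVP, 93.1 kcal/mol at M06-2X/def2-TZVP and 91.8 kcal/mol at ωB97M-V/def2-TZVP. The blind forecast of 62.0 kcal/mol for the barrier in electronic energy above the minimum at the reactant end of the path at ωB97M-V/def2-TZVP//B3LYP-D3(BJ)/def2-SVP in the gas phase was 29.8 kcal/mol too low.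

B: And the far end of the path?

A: The step carries a 27.0 kcal/mol reaction energy in electronic energy between the minima at the two ends of the path at ωB97M-V/def2-TZVP//B3LYP-D3(BJ)/def2-SVP in the gas phase.

B: What kind of path connects the two ends?

A: The path runs in one stage. The saddle point has a single imaginary frequency of 1624i cm-1.

B: Which motion does that mode carry?

A: Of the stretching of the two forming and breaking bonds in the imaginary mode, C3-H3 makes up 53%. Of the stretching of the two forming and breaking bonds in the imaginary mode, N9-H3 makes up 47%.

B: Lengths, then. Start with the bond that breaks.

A: The optimised structures have C3-H3 measuring 1.11 Å at the reactant end of the path and C3-H3 measuring 1.71 Å at the transition state. The forecast of 1.48 Å for C3-H3 was 0.23 Å too short.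

B: And the bond that forms?

A: Here the calculation has N9-H3 measuring 1.03 Å at the product end of the path and N9-H3 measuring 1.33 Å at the transition state. The forecast of 1.27 Å for N9-H3 was 0.06 Å too short, which counts as a hit.

B: Where does the charge sit while the hydrogen travels?

A: Bond orders are Wiberg bond orders in the IAO basis and charges are IAO charges, at B3LYP-D3(BJ)/def2-SVP. The travelling hydrogen shows a charge of 0.14 e on H3 at the reactant end of the path and a charge of 0.22 e on H3 at the transition state. The receiving nitrogen shows a charge of -0.19 e on N9 at the reactant end of the path and a charge of -0.30 e on N9 at the transition state. The carbon that gives up the hydrogen shows a charge of -0.04 e on C3 at the reactant end of the path and a charge of -0.05 e on C3 at the transition state.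

B: What do the links of the chain look like at the saddle point?

A: The two links that start out single stand with C3-C2 with a bond order of 1.45 and C7-C5 with a bond order of 1.47. The two that start out triple stand with C2-C7 with a bond order of 2.12 and C5-N9 with a bond order of 2.33.

B: And how far have the two bonds to the hydrogen come?

A: The saddle point has C3-H3 with a bond order of 0.30 and N9-H3 with a bond order of 0.46. C3-H3 stands at 68% of its change in bond order. N9-H3 stands at 52% of its change in bond order. The two forming and breaking bonds have made 60% of their change in bond order on average, with a synchronicity of 0.87 at the transition state. The blind forecast that the transition state would be late holds: the saddle point is late.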